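`C=C(C)[N:4](N)[CH2:8][CH2:5]C`

A: N4 carries three groups: an amino group, an alkene carbon that bears a methyl group and a methylene end, and a propyl chain bonded through C8. C8 holds H8 and is bonded to C5, and C5 carries the terminal methyl group.

B: And the reaction as drawn?

A: It runs `C=C(C)[N:4](N)[CH2:8][CH2:5]C>>[H]/[C-:8]=[N+:4](\N)C(=C)C.C[CH3:5]`.

B: Which bonds change on the way across?

A: C8-H8 breaks, C8-C5 breaks, and C5-H8 forms as a new bond. C8-N4 rises to a double bond. One product is `C[CH3:5]`, which holds C5 and H8. The other is `[H]/[C-:8]=[N+:4](\N)C(=C)C`, with a formal negative charge on C8 and a formal positive charge on N4.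

B: What shape has the saddle point?

A: At the saddle point C5, H8 and C8 form a ring of three atoms, and C8-N4 lies outside it.

B: Where do the structures come from?

A: The saddle point and the minima on both sides were optimised at B3LYP-D3(BJ)/def2-SVP. The levels B3LYP/def2-SVP and M06-2X/def2-TZVP are single points on those geometries.

B: Then three things are open. What does each of those two levels do to the barrier? How high is the barrier at each level? What is the reaction energy at each?

A: For the counting: barriers are counted from the minimum at the reactant end of the path; unless something else is named they are given in electronic energy, in the gas phase, at B3LYP-D3(BJ)/def2-SVP. Now the first of the two levels. Set against B3LYP-D3(BJ)/def2-SVP, B3LYP/def2-SVP//B3LYP-D3(BJ)/def2-SVP moves the barrier, counted from the minimum at the reactant end of the path, by 0.4 kcal/mol, which counts as about the same, both in electronic energy in the gas phase.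

B: And the other one?

A: Set against B3LYP-D3(BJ)/def2-SVP, M06-2X/def2-TZVP//B3LYP-D3(BJ)/def2-SVP raises the barrier, counted from the minimum at the reactant end of the path, by 5.6 kcal/mol, both in electronic energy in the gas phase.

B: How high are the barriers themselves?

A: In the calculation, the barrier in electronic energy above the minimum at the reactant end of the path in the gas phase, always with the saddle point and the minima on both sides as optimised at B3LYP-D3(BJ)/def2-SVP, comes to 76.4 kcal/mol at B3LYP-D3(BJ)/def2-SVP, 76.0 kcal/mol at B3LYP/def2-SVP and 82.0 kcal/mol at M06-2X/def2-TZVP.

B: Now the reaction energies, in the same order.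

A: The step opens with a reaction energy in electronic energy between the minima at the two ends of the path at B3LYP-D3(BJ)/def2-SVP in the gas phase that comes to 55.0 kcal/mol.

B: Next?

A: Next comes a reaction energy in electronic energy between the minima at the two ends of the path at B3LYP/def2-SVP//B3LYP-D3(BJ)/def2-SVP in the gas phase that comes to 54.3 kcal/mol.

B: And the third?

A: The third entry is a reaction energy in electronic energy between the minima at the two ends of the path at M06-2X/def2-TZVP//B3LYP-D3(BJ)/def2-SVP in the gas phase that comes to 54.2 kcal/mol.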